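`Cl[C:9]1=[CH:3][CH:4]=[CH:5]C1.N#C[C:7]#[C:1]C#N`

Which quantity changes along with the barrier when the group on C9 of a cyclopentadiene is varied in its addition across the triple bond of dicyanoacetylene?

As drawn, the varied group sits directly on C9, one of the two ends of the diene, while C5, the other end, bears only hydrogen. A ring methylene carbon links C9 and C5. The alkyne carbons C7 and C1 each bear a cyano group. For the chloro member the reaction is `Cl[C:9]1=[CH:3][CH:4]=[CH:5]C1.N#C[C:7]#[C:1]C#N>>N#C[C:7]1=[C:1](C#N)[C@@H:5]2C[C@@:9]1(Cl)[CH:3]=[CH:4]2`. In all five members C9-C7 and C5-C1 form as two new bonds, while C3-C4 rises to a double bond, C9-C3 and C4-C5 drop to single bonds, and the triple bond C7-C1 drops to a double bond. The reacting atoms C9, C3, C4, C5, C1 and C7 form a ring of six at the transition state.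

What differs is the atom that joins the group to C9. The methyl and ethyl members use a saturated carbon (`CC1=CC=CC1`, `CCC1=CC=CC1`), and the cyano member uses a carbon triple-bonded to nitrogen (`N#CC1=CC=CC1`). The methoxy member uses oxygen (`COC1=CC=CC1`), and the chloro member has chlorine itself (`ClC1=CC=CC1`).

The forecaster reasoned that the two cyano groups would drain the triple bond of electrons, and that the diene would supply electrons to it. Any group that feeds the diene should then lower the barrier, and any group that depletes it should raise the barrier. The forecaster expected that the oxygen lone pair of the methoxy group would lift the diene's donor level the most, and that this member would have the lowest barrier. Ethyl and methyl should be weak donors, and ethyl should come just below methyl as the marginally better one. The forecaster judged that the inductive pull of chlorine would largely cancel its lone-pair donation, and that the chloro member would sit above the two alkyl members. The forecaster expected that the cyano group would withdraw electrons inductively and by conjugation, and that this member would have the highest barrier.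

Before the barriers, note that barriers are counted from the separated molecules; unless something else is named they are given in electronic energy, in the gas phase, at ωB97M-V/def2-TZVP//B3LYP-D3(BJ)/def2-SVP. The blind forecast that the barriers would rise in the order the methoxy member, the ethyl member, the methyl member, the chloro member and the cyano member holds as far as the calculation tells them apart: in rising order of the barrier in electronic energy above the separated molecules at ωB97M-V/def2-TZVP//B3LYP-D3(BJ)/def2-SVP in the gas phase: the methoxy member, 7.2 kcal/mol; the methyl member, 8.3 kcal/mol, and the ethyl member, 8.4 kcal/mol, about the same; the chloro member, 11.7 kcal/mol; the cyano member, 16.1 kcal/mol. Across the five, the calculation gives a range of 8.9 kcal/mol between the lowest and the highest value of the barrier in electronic energy above the separated molecules at ωB97M-V/def2-TZVP//B3LYP-D3(BJ)/def2-SVP in the gas phase in the series.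

Does the reaction energy go along with the barrier here? In rising order of the reaction energy in electronic energy between the separate, relaxed molecules of the two sides at ωB97M-V/def2-TZVP//B3LYP-D3(BJ)/def2-SVP in the gas phase: the ethyl member, -46.0 kcal/mol, and the methyl member, -45.6 kcal/mol, about the same; the chloro member, -42.8 kcal/mol; the methoxy member, -41.7 kcal/mol; the cyano member, -36.9 kcal/mol. Among the five members, in six of the nine pairs that differ in both, the lower barrier in electronic energy above the separated molecules at ωB97M-V/def2-TZVP//B3LYP-D3(BJ)/def2-SVP in the gas phase goes with the lower reaction energy between the separate, relaxed molecules of the two sides, in the other three with the higher: the two do not go one way together.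

The bond changes at the transition state come next. Here charges are IAO charges and bond orders are Wiberg bond orders in the IAO basis, at B3LYP-D3(BJ)/def2-SVP. The transition state is early in all five members. For C9-C7, in rising order of the share of its change in bond order that C9-C7 has made at the transition state: the methoxy member, 15%; the chloro member, 25%, and the ethyl member, 25%, and the methyl member, 25%, and the cyano member, 27%, about the same. At the transition state of the methoxy member, C5-C1 is further along than C9-C7, and C5-C1 has made 44% of its change in bond order at the transition state of the methoxy member.

And the C5-C1 distance at the transition state? The optimised saddle points have C5-C1 measuring 2.02 Å, C5-C1 measuring 2.17 Å at the transition state of the methyl member and C5-C1 measuring 2.19 Å at the transition state of the ethyl member. Beside these stand C5-C1 measuring 2.14 Å at the transition state of the chloro member and C5-C1 measuring 2.12 Å at the transition state of the cyano member. Among the five members, in four of the seven pairs that differ in both, the lower barrier in electronic energy above the separated molecules at ωB97M-V/def2-TZVP//B3LYP-D3(BJ)/def2-SVP in the gas phase goes with the shorter C5-C1 distance at the transition state, in the other three with the longer: the two do not go one way together; in two further pairs the barrier differs though that distance does not.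

And the charge on C9 at the transition state? The optimised saddle points carry a charge of 0.26 e on C9 at the transition state of the methoxy member, a charge of 0.07 e on C9 at the transition state of the methyl member and a charge of 0.07 e on C9 at the transition state of the ethyl member. Beside these stand a charge of 0.01 e on C9 at the transition state of the chloro member and a charge of -0.01 e on C9 at the transition state of the cyano member. Among the five members, in every pair that differs in both, the lower barrier in electronic energy above the separated molecules at ωB97M-V/def2-TZVP//B3LYP-D3(BJ)/def2-SVP in the gas phase goes with the more positive charge on C9 at the transition state; in one further pair the barrier differs though that charge does not.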